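Two bonds have to be made in `[CH:4]#[N+:7][S-:1].C[C:9]#[CH:2]>>C[c:9]1[s:1][n:7][cH:4][cH:2]1`: C4-C2 and S1-C9. Nothing has to be broken outright: every pair of atoms bonded in the two reactants stays bonded in the product. What changes in the existing bonds is their order. C4-N7 is a triple bond in `C#[N+][S-]` and a ring bond in `C[c:9]1[cH:2][cH:4][n:7][s:1]1`, and C2-C9 is a triple bond in `C#CC` and a ring bond in the same product.

Read from end to end, `[CH:4]#[N+:7][S-:1]` is a chain of three atoms: C4, carrying hydrogen, then N7 with a formal positive charge, then S1 with a formal negative charge. The two ends of that chain, C4 and S1, are the atoms that take up new bonds, and N7 in the middle receives no new neighbour. Which end meets which carbon of the triple bond in the partner? In `[CH:2]#[C:9]C`, C9 carries the methyl group and C2 carries hydrogen, so the two ends of that triple bond are distinct and two pairings can be drawn. The product settles it as drawn: C4 is joined to C2 and S1 to C9, so the methyl group stands on the ring carbon next to sulfur. Counting round `C[c:9]1[cH:2][cH:4][n:7][s:1]1` gives a five-membered ring, S1, N7, C4, C2, C9 and back to S1, with three ring atoms from one reactant and two from the other. The sulfur-nitrogen bond of the chain stays in place as one side of that ring, and the formal charges of the chain are gone from the drawing of the product. What the drawings leave open is the height of the saddle point between these structures.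

Each number in a solvent rests on single points at the gas-phase geometries, in electronic energy at B3LYP-D3(BJ)/def2-SVP, and is set against the gas phase; the barrier is counted from the complex of the two partners; up to 0.5 kcal/mol counts as about the same. For the step that makes C4-C2 and S1-C9, the calculation gives a barrier of 11.8 kcal/mol in the gas phase. The conductor-like model raises the barrier by 0.6 kcal/mol in acetonitrile and raises it by 0.3 kcal/mol in toluene: the second counts as about the same as in the gas phase. SMD raises the barrier by 0.5 kcal/mol in acetonitrile and raises it by 0.4 kcal/mol in toluene: both count as about the same as in the gas phase. The conductor-like model and SMD lie within 0.5 kcal/mol of each other in the barrier, for each solvent. Charges are IAO charges. The labelled atoms are the carbon C4, the nitrogen N7 and the sulfur S1 of `[CH:4]#[N+:7][S-:1]` and the carbons C9 and C2 of `[CH:2]#[C:9]C`; C4-C2 and S1-C9 form between them, and C4-N7 and C2-C9 change from triple bonds to ring bonds. At the transition state the labelled atoms bear about as much charge, signs aside, as at the reactant end of the path. In every 100 steps computed alike whose labelled atoms bear about as much charge, signs aside, at the transition state, acetonitrile in the conductor-like model lowers the barrier in 51, raises it in 16 and leaves it about the same in 33: this step belongs to the 16 with the higher barrier; in SMD acetonitrile leaves this step's barrier about the same.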